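Which bonds have to be made and broken in `C[C:8](C)=[S+:6][O-:7].[CH2:5]=[CH2:2]>>C[C:8]1(C)[S:6][O:7][CH2:2][CH2:5]1`? C8-C5 forms and O7-C2 forms, and these two new bonds join the partners. No bond breaks outright. C8-S6 drops to a single bond, and C5-C2 drops to a single bond. S6-O7 is drawn as a single bond on both sides of the arrow.

What does each partner bring to this? The sulfur partner `C[C:8](C)=[S+:6][O-:7]` offers a chain of three atoms, C8, S6 and O7, with sulfur in the middle. C8 carries two methyl groups and a double bond to S6. S6 bears a formal positive charge, and O7 bears a formal negative charge. The other partner, `[CH2:5]=[CH2:2]`, is ethene: two methylene ends, C5 and C2, joined by a double bond.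

Which end meets which? The new bond from C8 goes to C5, and the new bond from O7 goes to C2. The two methylene ends are identical as drawn, and their labels serve to tell them apart.

What stands on the right of the arrow? The product `C[C:8]1(C)[S:6][O:7][CH2:2][CH2:5]1` is a saturated five-membered ring, running C8, S6, O7, C2, C5 and back to C8. C8 keeps its two methyl groups and has four single bonds, the other two going to S6 and C5. S6 is bonded to C8 and O7, O7 is bonded to S6 and C2, and neither bears a formal charge. C2 and C5 are methylene groups linked by a single bond.

What shape does the passage between these structures take? At the transition state the reacting atoms form a ring of five atoms: C8, S6, O7, C2 and C5.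

How high is the barrier of this step? No structure was relaxed in a solvent: each number there rests on single points at the gas-phase geometries and is set against the gas phase; energies are electronic, at B3LYP-D3(BJ)/def2-SVP, the barrier counted from the complex of the two partners; 0.5 kcal/mol or less counts as about the same. In the calculation the step has a barrier of 19.4 kcal/mol in the gas phase. In acetonitrile the conductor-like model raises the barrier by 1.3 kcal/mol and SMD raises it by 0.4 kcal/mol: the second counts as about the same as in the gas phase. In toluene the conductor-like model raises the barrier by 0.7 kcal/mol and SMD lowers it by 0.1 kcal/mol: the second counts as about the same as in the gas phase. Of the two solvents in the conductor-like model, acetonitrile gives the higher barrier, by 0.6 kcal/mol.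

Charges are IAO charges. The labelled atoms are C8, S6 and O7 of the three-atom chain and the methylene carbons C5 and C2; at them C8-C5 forms, O7-C2 forms, C8-S6 drops to a single bond and C5-C2 drops to a single bond. Signs aside, the labelled atoms bear 0.45 e less charge at the transition state than at the reactant end of the path. Of every 100 steps computed alike whose labelled atoms bear over 0.10 e less charge, signs aside, at the transition state, acetonitrile in the conductor-like model lowers the barrier in 31, leaves it about the same in 36 and raises it in 33: this step is one of the 33 with the higher barrier; in SMD acetonitrile leaves this step's barrier about the same. A basis as small as def2-SVP describes oxidised sulfur poorly. This step's gas-phase barrier is better taken from ωB97M-V/def2-TZVP, which on the same geometries gives 26.9 kcal/mol.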